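Here is the reaction as we draw it on the board: `Br[c:8]1o[cH:7][cH:2][cH:4]1.C1CC1[CH:9]=[O:6]>>Br[C@:8]12O[C@H:7]([CH:2]=[CH:4]1)[O:6][C@@H:9]2C1CC1`. Between the carbonyl carbon of the aldehyde and the brominated carbon of the furan ring, whose charge changes most toward negative on the way to the transition state?

For the names, partner A is `Br[c:8]1[cH:4][cH:2][cH:7]o1`, which bears C2, C4, C7 and C8, and partner B is `[O:6]=[CH:9]C1CC1`, which bears O6 and C9. The furan is a ring of five atoms with bromine next to the ring oxygen, and the aldehyde has a cyclopropyl group on its carbonyl carbon. Two bonds form, C8-C9 and C7-O6, and a bicyclic acetal results. In the calculation, where the path begins, the two partners lie side by side in one complex.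

In e, and in the order reactant end of the path, transition state, product end, the labelled atoms bear these IAO charges, at B3LYP-D3(BJ)/def2-SVP: C8 0.06, 0.08, 0.15; C4 -0.21, -0.14, -0.15; C2 -0.19, -0.17, -0.16; C7 0.03, 0.19, 0.26; C9 0.26, 0.14, 0.08; O6 -0.39, -0.47, -0.41.

C9 is the carbonyl carbon, with the cyclopropyl ring on one side and O6 on the other, and on the way to the transition state C9 has become more negative by 0.12 e: the largest such shift among the labelled atoms. C7 is the unsubstituted furan carbon beside the ring oxygen, the one that meets O6, and the largest shift toward positive charge among the labelled atoms on the way to the transition state is C7's: 0.16 e. Looking at the bromofuran as one unit, we see that partner A as a whole bears a net charge of +0.23 e at the transition state: it has given up that much negative charge to the other partner.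

Bond by bond, the Wiberg order (IAO basis, at B3LYP-D3(BJ)/def2-SVP) at the reactant end of the path, the transition state, the product end: C8-C9 0.01, 0.54, 0.92; C7-O6 0.01, 0.40, 0.92; C4-C2 1.25, 1.61, 1.89; C8-C4 1.59, 1.19, 0.99; C2-C7 1.64, 1.22, 0.98; C9-O6 1.88, 1.34, 0.94.

C8-C9 makes up 60% of the stretching of the two forming bonds in the transition state's imaginary mode (565i cm-1): the largest share.

The Wiberg orders of an atom's own changing bonds, summed at the reactant end of the path, then at the transition state, then at the product end: C9 (C8-C9 and C9-O6): 1.89, 1.88, 1.86, with less than 0.10 between the three; C7 (C7-O6 and C2-C7): 1.65, 1.62, 1.90, with a value at the transition state that is neither its lowest nor its highest by as much as 0.10.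

The reacting atoms close a ring of six at the endo transition state, and for this approach of the aldehyde group to the furan carbons the calculation gives a barrier of 26.7 kcal/mol in electronic energy above the separated molecules at ωB97M-V/def2-TZVP//B3LYP-D3(BJ)/def2-SVP in the gas phase.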